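`COC(=O)[C:2](C(C)=O)=[N+:5]=[N-:4].c1cc([C:7]#[CH:8])ccn1`

In the first partner, C2 carries an ester group and an acetyl group and is bonded to N5, which leads on to the terminal nitrogen N4. In the second partner, C7 carries a pyridyl ring and C8 carries a hydrogen. Written out, the step is `COC(=O)[C:2](C(C)=O)=[N+:5]=[N-:4].c1cc([C:7]#[CH:8])ccn1>>COC(=O)[C@@:2]1(C(C)=O)[N:5]=[N:4][CH:8]=[C:7]1c1ccncc1`.

As drawn, from left to right, this step is a 1,3-dipolar cycloaddition of a diazo compound to an alkyne.

Two bonds form, C2-C7 and N4-C8, so a five-membered ring closes, and C2-N5 drops to a single bond while C7-C8 drops from a triple to a double bond. In the product, C2 is a quaternary ring carbon that keeps both the ester and the acetyl group.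

The forecaster reasoned that the two carbonyl groups beside C2 would delocalize its negative charge. It reasoned that the dipole should be more stable and less nucleophilic than a simple diazoalkane. The pyridyl ring on C7 was expected to accept only a little electron density. The forecaster expected a barrier above that of an unstabilized diazo compound with a terminal alkyne.

The forecaster argued that trading a triple bond and a dipole for two new sigma bonds should release a great deal of energy. It expected the stabilised diazo reactant to temper that release, and it expected the same of the quaternary carbon in the product. The forecaster concluded that the step should be clearly exothermic but short of extreme.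

How high is the climb from these structures? The setting, unless another is named: electronic energy, ωB97M-V/def2-TZVP//B3LYP-D3(BJ)/def2-SVP, the gas phase, with a barrier measured from the separated molecules. The saddle point has a barrier of 25.7 kcal/mol in electronic energy above the separated molecules at ωB97M-V/def2-TZVP//B3LYP-D3(BJ)/def2-SVP in the gas phase. The blind forecast of 21.0 kcal/mol for the barrier in electronic energy above the separated molecules at ωB97M-V/def2-TZVP//B3LYP-D3(BJ)/def2-SVP in the gas phase proved 4.7 kcal/mol too low.

The count can also begin at the complex that the two partners form. From that starting point the calculation arrives at a barrier of 28.8 kcal/mol in electronic energy above the complex of the two partners at ωB97M-V/def2-TZVP//B3LYP-D3(BJ)/def2-SVP in the gas phase. The distance between the two zeros can also be read at the level of the geometries. Counted from the complex of the two partners the barrier in electronic energy at B3LYP-D3(BJ)/def2-SVP in the gas phase is 5.9 kcal/mol higher than counted from the separated molecules. The depth of the complex is no sharp number here: in a double-zeta basis close partners borrow each other's basis functions, and that lowers both the complex and the transition state by a few kcal/mol against the separated molecules.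

The next question concerns the method applied to fixed structures. One set of structures, the saddle point and the minima on both sides as optimised at B3LYP-D3(BJ)/def2-SVP, gives a barrier in electronic energy above the separated molecules in the gas phase of 18.9 kcal/mol at B3LYP-D3(BJ)/def2-SVP, 28.4 kcal/mol at M06-2X/def2-TZVP, 18.7 kcal/mol at PBE0-D3(BJ)/def2-SVP and 25.7 kcal/mol at ωB97M-V/def2-TZVP. Two shifts can be read against the level of the geometries. Going from B3LYP-D3(BJ)/def2-SVP to M06-2X/def2-TZVP//B3LYP-D3(BJ)/def2-SVP, in electronic energy in the gas phase, raises the barrier, counted from the separated molecules, by 9.5 kcal/mol. Going from B3LYP-D3(BJ)/def2-SVP to PBE0-D3(BJ)/def2-SVP//B3LYP-D3(BJ)/def2-SVP, in electronic energy in the gas phase, moves the barrier, counted from the separated molecules, by 0.2 kcal/mol: the two values count as about the same.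

What remains is where the step leads. The step ends with a reaction energy that comes to -36.3 kcal/mol in electronic energy between the minima at the two ends of the path at ωB97M-V/def2-TZVP//B3LYP-D3(BJ)/def2-SVP in the gas phase. The geometries alone give a reaction energy that comes to -33.6 kcal/mol in electronic energy between the minima at the two ends of the path at B3LYP-D3(BJ)/def2-SVP in the gas phase. The two sides, counted apart, show a reaction energy that comes to -39.3 kcal/mol in electronic energy between the separate, relaxed molecules of the two sides at ωB97M-V/def2-TZVP//B3LYP-D3(BJ)/def2-SVP in the gas phase. The blind forecast of -31.0 kcal/mol for the reaction energy in electronic energy between the separate, relaxed molecules of the two sides at ωB97M-V/def2-TZVP//B3LYP-D3(BJ)/def2-SVP in the gas phase proved 8.3 kcal/mol too high.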